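`C/[N+:3]([O-:1])=[CH:5]/c1ccc(Cl)cc1.C1[CH:8]=[CH:6]1`

A methyl group sits on N3 and a para-chlorophenyl group on C5 in the reaction as drawn: `C/[N+:3]([O-:1])=[CH:5]/c1ccc(Cl)cc1.C1[CH:8]=[CH:6]1>>C[N:3]1[O:1][C@H:6]2C[C@H:8]2[C@H:5]1c1ccc(Cl)cc1`. C5 also carries one hydrogen, and C6 and C8 carry one hydrogen each.

As drawn, from left to right, this step is a 1,3-dipolar cycloaddition of a nitrone to an alkene.

Which molecules stand on the two sides? On the left, the nitrone has N3 double-bonded to C5 and singly bonded to O1, with a formal positive charge on N3 and a formal negative charge on O1. Its partner is cyclopropene, a three-membered ring in which C6 and C8 share the double bond and a methylene group bonded to both closes the ring. On the right stands one bicyclic molecule that carries no formal charges.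

Which bonds are new, and which are gone? Two bonds form: C5-C8 and O1-C6. C5-N3 drops to a single bond, and C8-C6 drops to a single bond.

What does the product hold at the reacting atoms? A five-membered ring runs through N3, O1, C6, C8 and C5, and it shares C8-C6 with the three-membered ring. C5, C6 and C8 are each drawn as stereocentres with a defined configuration.

One set of geometries, optimised at B3LYP-D3(BJ)/def2-SVP, serves both levels; by reaction energy is meant the difference between the separate, relaxed molecules of the two sides; electronic energies in the gas phase are used throughout. For this step the calculation gives a reaction energy of -49.7 kcal/mol at B3LYP-D3(BJ)/def2-SVP and of -43.4 kcal/mol at B3LYP-D3(BJ)/def2-TZVP: the reaction energy shifts by +6.3 kcal/mol. Over 482 counted steps of this class, shifts run from +6.2 kcal/mol to +8.4 kcal/mol in eight cases of ten, with a median of +7.3 kcal/mol; among those counted, this step lies inside that span. On a further step of the class, add 7.3 kcal/mol to its reaction energy at B3LYP-D3(BJ)/def2-SVP to estimate the one at B3LYP-D3(BJ)/def2-TZVP, with a margin of 1.1 kcal/mol (how far the span above reaches from its median); that margin is on the change of level alone. Worked on this step, -49.7 kcal/mol plus 7.3 kcal/mol makes -42.4 kcal/mol; the calculation at B3LYP-D3(BJ)/def2-TZVP has -43.4 kcal/mol; the difference, 1.0 kcal/mol, is inside the margin. This step's reaction energy is better taken from ωB97M-V/def2-TZVP, which on the same geometries gives -55.3 kcal/mol.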